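Let us begin with what the forecaster could see. It has the drawn structures in front of it, the bonds that change, the level, the medium and the question asked. It has no number from the calculation: no energy, no distance, no charge. So we start the way it started, by writing the step on the board: `COC(=O)[C:1]#[N+:4][S-:9].O=C(c1ccco1)[CH:5]=[CH2:6]>>COC(=O)[C:1]1=[N:4][S:9][CH2:6][C@H:5]1C(=O)c1ccco1`.

As drawn, from left to right, this step is a 1,3-dipolar cycloaddition of a nitrile sulfide to an alkene.

Partner A is `COC(=O)[C:1]#[N+:4][S-:9]`, which bears C1, N4 and S9, and partner B is `[CH2:6]=[CH:5]C(=O)c1ccco1`, which bears C5 and C6.

Let us read the drawing slowly. In partner A the chain runs from C1 through N4 to S9, and C1 carries the ester group. In partner B, C6 is the methylene end of the alkene, and C5 carries the carbonyl group joined to the furan ring. Two bonds form, C1-C5 and S9-C6, while C1-N4 drops from a triple to a double bond and C5-C6 drops to a single bond. The product is drawn with a new five-membered ring.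

Now the forecast, beginning with distances. The forecaster reasoned that a sulfur-carbon bond would be intrinsically long, so S9-C6 should stand at a greater distance than C1-C5 at the transition state. Next comes the height of the climb. The forecaster judged that a nitrile sulfide would be a reactive dipole with a small frontier-orbital gap. It reasoned that the alkene would be activated, and that the electronic part of the barrier should stay in check. Then the forecaster assumed that bringing two molecules together in a well-ordered geometry would add an entropic cost on top. Last comes the position of the saddle point along the path. The forecaster reasoned that ring formation would be strongly exergonic and that the forming bonds would still be long, so the transition state should lie early.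

With that on the board, we turn to the calculation. The path runs in one stage. Where do the reacting ends stand at the one saddle point? On the carbon side, the optimised structure has C1-C5 measuring 2.33 Å at the transition state.

The forecast of 2.30 Å for C1-C5 came out 0.03 Å too short, which counts as a hit.

On the sulfur side, we find S9-C6 measuring 2.62 Å.

The forecast of 2.45 Å for S9-C6 came out 0.17 Å too short.

Let us leave the geometry for a moment and ask about energy. Barriers are counted from the separated molecules; unless something else is named they are given in free energy (harmonic, 1 M), in the gas phase, at ωB97M-V/def2-TZVP//B3LYP-D3(BJ)/def2-SVP. We begin with what it costs to bend the two molecules into shape. The electronic distortion energy of partner A at B3LYP-D3(BJ)/def2-SVP in the gas phase, 13.0 kcal/mol, is larger than that of partner B, 4.8 kcal/mol. Opposite that cost, the calculation sets an electronic interaction energy of -19.1 kcal/mol between the two distorted partners at the transition state at B3LYP-D3(BJ)/def2-SVP in the gas phase. Across the whole step, from one side of the arrow to the other, we arrive at a reaction energy in free energy (harmonic, 1 M) between the separate, relaxed molecules of the two sides at ωB97M-V/def2-TZVP//B3LYP-D3(BJ)/def2-SVP in the gas phase that comes to -42.1 kcal/mol. Now the climb itself, at each of the levels we have: the barrier in free energy (harmonic, 1 M) above the separated molecules in the gas phase, always with the saddle point and the minima on both sides as optimised at B3LYP-D3(BJ)/def2-SVP, comes to 9.7 kcal/mol at B3LYP-D3(BJ)/def2-SVP, 20.8 kcal/mol at B3LYP/6-31G(d), 13.0 kcal/mol at M06-2X/6-31G(d), 13.3 kcal/mol at ωB97X-D/def2-SVP and 13.3 kcal/mol at ωB97M-V/def2-TZVP.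

The blind forecast of 22.0 kcal/mol for the barrier in free energy (harmonic, 1 M) above the separated molecules at ωB97M-V/def2-TZVP//B3LYP-D3(BJ)/def2-SVP in the gas phase came out 8.7 kcal/mol too high.

One question stays open on the board: how far has the structure travelled at the saddle point? By bond order is meant the Wiberg bond order in the IAO basis, by charge the IAO charge, at B3LYP-D3(BJ)/def2-SVP. The two new bonds show C1-C5 with a bond order of 0.24 at the transition state and S9-C6 with a bond order of 0.31. The bonds that the partners bring with them show C1-N4 with a bond order of 2.14 and C5-C6 with a bond order of 1.59. For the other end of the path, we look at the finished ring, with C1-C5 measuring 1.53 Å at the product end of the path and S9-C6 measuring 1.85 Å.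

Let us follow the electrons as well. On the sulfur end of partner A there is -0.03 e on S9 at the reactant end of the path, and then 0.13 e on S9 at the transition state. Between the molecules, partner A has given up 0.07 e of charge at the transition state, and partner B has taken up 0.07 e of charge at the transition state.

Now we can put the bond orders on a common scale. C1-C5 stands at 25% of its change in bond order at the transition state, and S9-C6 stands at 32% of its change in bond order. The two forming bonds have made 28% of their change in bond order on average, with a synchronicity of 0.88 at the transition state.

The blind forecast that the transition state would be early holds: this is an early transition state.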